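Start with the drawing: `C[C:6](=[O:2])[C:3](c1ccncc1)=[C:10]=[O:9].C[C:1]#[CH:4]>>C[c:6]1[o:2][c:1](C)[cH:4][c:10](=[O:9])[c:3]1-c1ccncc1`. C6 bears a methyl group and the carbonyl oxygen O2. C3, right next to it, bears the pyridyl ring and is double-bonded to C10, and C10 in turn carries O9. On the alkyne, C1 bears a methyl group and C4 a hydrogen. Which bonds must form? You can read them off: O2-C1 and C10-C4. The product is a six-membered ring with one oxygen in it. The step drawn here, read from left to right, is a [4+2] cycloaddition of an alpha-oxoketene with an alkyne to a 4H-pyran-4-one.

What height would you put on the barrier? The forecaster reasoned that the pyridyl ring should pull electrons from the four-atom unit of O2, C6, C3 and C10. It thought propyne would stay an unactivated partner and keep the barrier up, while the reactive ketene should stop it from rising too far. And the energy released? The forecaster argued that pi bonds would be traded for two strong sigma bonds, and that the conjugated ring should add to the release.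

Now you need a number, and a convention for it. What follows is electronic energy at ωB97M-V/def2-TZVP on geometries from B3LYP-D3(BJ)/def2-SVP in the gas phase wherever nothing else is named, with each barrier counted from the separated molecules. So how high is the pass? The calculation finds a 19.8 kcal/mol barrier in electronic energy above the separated molecules at ωB97M-V/def2-TZVP//B3LYP-D3(BJ)/def2-SVP in the gas phase. As to the height of the climb, the blind forecast of 27.0 kcal/mol for the barrier in electronic energy above the separated molecules at ωB97M-V/def2-TZVP//B3LYP-D3(BJ)/def2-SVP in the gas phase came out 7.2 kcal/mol too high.

What happens when you change the kind of energy? Take zero-point energy on board and you have a 20.7 kcal/mol barrier in electronic energy with zero-point energy above the separated molecules at ωB97M-V/def2-TZVP//B3LYP-D3(BJ)/def2-SVP in the gas phase. Enthalpy brings a 20.1 kcal/mol barrier in enthalpy above the separated molecules at ωB97M-V/def2-TZVP//B3LYP-D3(BJ)/def2-SVP in the gas phase. Next is free energy, where you meet a 32.5 kcal/mol barrier in free energy (harmonic, 1 atm) above the separated molecules at ωB97M-V/def2-TZVP//B3LYP-D3(BJ)/def2-SVP in the gas phase. Treat the low modes after Grimme and you read a 32.8 kcal/mol barrier in free energy (low modes after Grimme, 1 atm) above the separated molecules at ωB97M-V/def2-TZVP//B3LYP-D3(BJ)/def2-SVP in the gas phase. For a dissolved molecule, the standard state of a free energy is a unit molar concentration in place of a fixed pressure. On that standard state the harmonic route gives a 30.6 kcal/mol barrier in free energy (harmonic, 1 M) above the separated molecules at ωB97M-V/def2-TZVP//B3LYP-D3(BJ)/def2-SVP in the gas phase. The route with low modes after Grimme gives a 30.9 kcal/mol barrier in free energy (low modes after Grimme, 1 M) above the separated molecules at ωB97M-V/def2-TZVP//B3LYP-D3(BJ)/def2-SVP in the gas phase.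

Where do you start counting? Everything so far stands on the separated molecules. The second starting point brings a 24.6 kcal/mol barrier in electronic energy above the complex of the two partners at ωB97M-V/def2-TZVP//B3LYP-D3(BJ)/def2-SVP in the gas phase. The same start carries a 27.2 kcal/mol barrier in free energy (harmonic, 1 atm) above the complex of the two partners at ωB97M-V/def2-TZVP//B3LYP-D3(BJ)/def2-SVP in the gas phase. Counted from the complex of the two partners the barrier in electronic energy at B3LYP-D3(BJ)/def2-SVP in the gas phase is 5.2 kcal/mol higher than counted from the separated molecules. One caution: in a basis of this size each partner borrows the other's basis functions once the two are close, which lowers the complex and the transition state by a few kcal/mol against the separated molecules (basis-set superposition).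

Where does the step lead? The path ends with a -55.3 kcal/mol reaction energy in electronic energy between the minima at the two ends of the path at ωB97M-V/def2-TZVP//B3LYP-D3(BJ)/def2-SVP in the gas phase. The geometry calculation shows a -59.9 kcal/mol reaction energy in electronic energy between the minima at the two ends of the path at B3LYP-D3(BJ)/def2-SVP in the gas phase. The two sides also have a -60.0 kcal/mol reaction energy in electronic energy between the separate, relaxed molecules of the two sides at ωB97M-V/def2-TZVP//B3LYP-D3(BJ)/def2-SVP in the gas phase. The blind forecast of -60.0 kcal/mol for the reaction energy in electronic energy between the separate, relaxed molecules of the two sides at ωB97M-V/def2-TZVP//B3LYP-D3(BJ)/def2-SVP in the gas phase came out exactly right, which counts as a hit.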